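`C[Se][C@H]1C[C@@H:9]2[CH:8]=[N:5][C@@:4]1(c1ccccc1)[N:1]=[N:6]2`

A: C4 carries the phenyl group, and its ring neighbour carries the methylselanyl group. C9 carries one hydrogen and is bonded to the methylene carbon, which links it to the selenium-bearing carbon.

B: And the other links between C4 and C9?

A: One runs through N5 and C8, with a double bond between those two atoms. The other runs through N1 and N6, again with a double bond. With the carbon link, that makes three two-atom bridges between C4 and C9, so the reactant is a bicycle with eight ring atoms.

B: Then write out the reaction.

A: As drawn it is `C[Se][C@H]1C[C@@H:9]2[CH:8]=[N:5][C@@:4]1(c1ccccc1)[N:1]=[N:6]2>>C[Se][C@H]1C[CH:9]=[CH:8][N:5]=[C:4]1c1ccccc1.[N:6]#[N:1]`.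

B: What leaves?

A: The nitrogen bridge leaves as dinitrogen, `[N:6]#[N:1]`. C4-N1 breaks and N6-C9 breaks, and these are the only two bonds that break.

B: What is left of the skeleton?

A: A six-membered ring of C4, N5, C8, C9, the methylene carbon and the selenium-bearing carbon, namely `C[Se][C@H]1CC=CN=C1c1ccccc1`.

B: Where do its double bonds stand?

A: C4-N5 rises to a double bond, C9-C8 rises to a double bond, and C8-N5 drops to a single bond. N1-N6 is a double bond in the reactant and the triple bond of dinitrogen in the product.

B: And the stereocentres?

A: C4 and C9 are stereocentres in the reactant and doubly bonded ring atoms in the product, so the selenium-bearing carbon is the one stereocentre left.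

B: How high is the saddle point on the way to all this?

A: Each number in a solvent rests on single points at the gas-phase geometries, in electronic energy at B3LYP-D3(BJ)/def2-SVP, and is set against the gas phase; the barrier is counted from the minimum at the reactant end of the path; up to 0.5 kcal/mol counts as about the same.

A: The calculation finds a barrier of 8.8 kcal/mol in the gas phase.

B: Acetonitrile raises the barrier by 0.9 kcal/mol in the conductor-like model and raises it by 1.2 kcal/mol in SMD.

A: The selenium-bearing carbon takes part in none of the bonds that change.

B: Toluene raises the barrier by 0.5 kcal/mol in the conductor-like model and raises it by 0.7 kcal/mol in SMD: the first counts as about the same as in the gas phase.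

A: Between the two solvents in the conductor-like model the barrier differs by 0.4 kcal/mol, which counts as about the same.

B: C8 and C9 each keep their one hydrogen in the product.

A: By charge is meant the IAO charge.

B: The labelled atoms are C4, N5, C8, C9, N1 and N6: C4-N1 and N6-C9 break, C4-N5 and C9-C8 rise to double bonds, C8-N5 drops to a single bond, and N1-N6 becomes a triple bond.

A: At the transition state the labelled atoms bear about as much charge, signs aside, as at the reactant end of the path.

A: Take 100 steps computed alike whose labelled atoms bear about as much charge, signs aside, at the transition state: acetonitrile in the conductor-like model lowers the barrier in 46 of them, leaves it about the same in 36 and raises it in 18; this step is among the 18 with the higher barrier; in SMD acetonitrile raises this step's barrier.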